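What could the forecaster see, and what could it not see? It had the structures, the bonds that change, the level and the medium, and it saw no number of the calculation. The step in front of it was this: `CC(=O)OC[C:2]1([Se@:5](C)=[O:1])CC[CH2:4]1>>CC(=O)OC[C:2]1=[CH:4]CC1.C[Se:5][OH:1]`.

As drawn, from left to right, this step is a selenoxide syn elimination.

The left side holds a four-membered ring of carbon atoms. One ring carbon, C2, bears the acetoxymethyl arm and Se5, and Se5 bears a methyl group and the oxygen O1. The neighbouring ring carbon C4 bears H4. The right side holds a four-membered ring as well. H4-O1 forms, H4-C4 breaks and C2-Se5 breaks, C4-C2 rises to a double bond, and Se5-O1 drops to a single bond. Se5 leaves with its methyl group, O1 and H4.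

The forecaster pictured O1 taking H4 from C4 with C2-Se5 cleaving in a single concerted move. It thought that C2 would let Se5 go easily. It reasoned that the ring would hold H4-C4 and C2-Se5 near eclipsed, so no conformational penalty would be paid. It argued that a double bond inside so small a ring would push the barrier up. It assumed that the acetoxymethyl arm would have little effect on the barrier. The forecaster judged that H4-C4 and C2-Se5 would both be clearly stretched at the saddle point. It reasoned that bond making and bond breaking would be roughly balanced. It concluded that the transition state would be central.

Nothing in the drawing gives a length, a charge or a height, and each of these has to be asked for in turn. What has to be known at the outset is whether a saddle point joins the two sides at all. The calculation locates one with a single imaginary frequency of 1147i cm-1. Which bonds move in that mode? Of the stretching of the three forming and breaking bonds in the imaginary mode, H4-O1 makes up 52%. Of the stretching of the three forming and breaking bonds in the imaginary mode, H4-C4 makes up 48%. Of the stretching of the three forming and breaking bonds in the imaginary mode, C2-Se5 makes up 0%.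

That mode says how the atoms move at the saddle point, and it leaves open where they stand. How far has the hydrogen left its carbon? The path runs from H4-C4 at 1.10 Å at the reactant end of the path to H4-C4 at 1.34 Å at the transition state. The forecast of 1.35 Å for H4-C4 is 0.01 Å longer than the calculated value and counts as a hit. And how close has it come to the oxygen? The optimised structures have H4-O1 at 1.27 Å, set against H4-O1 at 0.97 Å at the product end of the path.

The carbon-selenium bond needs its own two ends. Here the path runs from C2-Se5 at 2.02 Å at the reactant end of the path to C2-Se5 at 2.49 Å at the transition state. The forecast of 2.35 Å for C2-Se5 is 0.14 Å shorter than the calculated value and counts as a hit.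

A length tells where a bond stands, and a sceptic still wants to know how much of the bond is left. How far has each bond come at the saddle point? By bond order is meant the Wiberg bond order in the IAO basis, by charge the IAO charge, at B3LYP-D3(BJ)/def2-SVP. The saddle point has an H4-C4 bond order of 0.47 at the transition state and an H4-O1 bond order of 0.42. Beside these stand a C2-Se5 bond order of 0.41 and a C4-C2 bond order of 1.29. Each of these numbers needs its two ends before it can be read as progress. H4-O1 has made 50% of its change in bond order, and H4-C4 has made 52% of its change in bond order. C2-Se5 has made 49% of its change in bond order. The three forming and breaking bonds have made 50% of their change in bond order on average, with a synchronicity of 0.99 at the transition state. The blind forecast that the transition state would be central holds: the saddle point is central. For the two bonds of the hydrogen, at the transition state, H4-C4 and H4-O1 are about equally far along, and along the path H4-C4 and H4-O1 change together. Along the path the bonds change in one stage.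

Where has the charge gone by the saddle point? For selenium the calculation sets Se5 with a charge of 1.07 e at the reactant end of the path beside Se5 with a charge of 0.69 e at the transition state. The oxygen has O1 with a charge of -0.88 e at the reactant end of the path and O1 with a charge of -0.71 e at the transition state. The ring carbon that loses selenium has C2 with a charge of -0.12 e at the reactant end of the path and C2 with a charge of 0.01 e at the transition state.

What remains to be known is the energy, of the whole step and of its climb. What follows is free energy (low modes after Grimme, 1 atm) at ωB97M-V/def2-TZVP on geometries from B3LYP-D3(BJ)/def2-SVP in the gas phase, with each barrier counted from the reactant at its lowest located minimum, wherever nothing else is named. For the whole step the calculation has a -10.2 kcal/mol reaction energy at ωB97M-V/def2-TZVP//B3LYP-D3(BJ)/def2-SVP in the gas phase, in free energy (low modes after Grimme, 1 atm), between the separate, relaxed molecules of the two sides. And how high is the climb? Level after level on the same structures (the saddle point and the minima on both sides, from B3LYP-D3(BJ)/def2-SVP), the barrier in free energy (low modes after Grimme, 1 atm) above the reactant at its lowest located minimum in the gas phase reads 15.5 kcal/mol at B3LYP-D3(BJ)/def2-SVP, 17.6 kcal/mol at B3LYP-D3(BJ)/6-31G(d), 20.6 kcal/mol at M06-2X/6-31G(d), 21.3 kcal/mol at M06-2X/def2-TZVP and 22.0 kcal/mol at ωB97M-V/def2-TZVP. The blind forecast of 24.0 kcal/mol for the barrier in free energy (low modes after Grimme, 1 atm) above the reactant at its lowest located minimum at ωB97M-V/def2-TZVP//B3LYP-D3(BJ)/def2-SVP in the gas phase lies 2.0 kcal/mol over the calculated value and counts as a hit.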